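The forecaster could see the structures and the bonds that change, and it could see no number of the calculation. What, then, has to be known? The structures come first: `c1cc2c(cc1OC)/C(C(N2)=O)=C\[C:7]([O-:8])=O.C=C[CH2:2][Br:6]>>c12cc(OC)ccc1NC(=O)/C2=C/[C:7](=O)[O:8][CH2:2]C=C.[Br-:6]`. The step is an SN2 attack on an alkyl halide by a carboxylate. C2 is the methylene carbon of the allyl bromide, bonded to Br6 and to the vinyl group. O8 is a carboxylate oxygen of the substrate, bonded to C7, and it bears the formal negative charge. O8-C2 forms and C2-Br6 breaks, which gives the allyl ester and bromide. Three things have to be known: how high the barrier stands, how long O8-C2 is at the saddle point, and how long C2-Br6 is there.

The forecaster pictured O8 attacking C2 from the side opposite Br6. The forecaster reasoned that the attraction between the anion and the neutral bromide should offset much of the intrinsic climb. The vinyl group was expected to stabilise the transition state through overlap of its pi system. The forecaster argued that the carboxylate should be less reactive than a simple one because its charge would be shared between two oxygens and conjugated with the electron-poor ring system, but that last premise is mistaken: resonance spreads the charge over the two oxygens, as in any carboxylate, and not into the ring system. The large polarisable ring system might offer some compensation. The forecaster judged that these effects would roughly balance. The forecaster expected a clearly exothermic step because a strong ester carbon-oxygen bond would form and bromide would be a good leaving group. The forecaster reasoned that this should favour an early transition state. The forecaster expected C2-Br6 to be moderately stretched at that point and O8-C2 to be long.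

What can test all this? The origin of both energies and geometries is a neural network potential named OrbMol v2. For what comes next, gas-phase electronic energy is meant, measured from the separate molecules, save where noted. How high is the climb? The calculation arrives at a barrier that comes to 5.6 kcal/mol. The blind forecast of 1.0 kcal/mol for the barrier was 4.6 kcal/mol too low. The path was followed from a single starting conformer.

The bonds need a yardstick of their own. GFN2-xTB supplied both the charges and the Wiberg bond orders. What does the forming bond look like at the transition state? The optimised structure shows O8-C2 at 2.02 Å at the transition state. The forecast of 2.03 Å for O8-C2 was 0.01 Å too long. The ester shows O8-C2 of length 1.45 Å at the path's end. How much bonding does the saddle point carry between these two atoms? The answer is O8-C2 with a bond order of 0.32 in the transition structure. The link from C7 to O8 belongs in the same picture, which holds C7-O8 with a bond order of 1.38.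

That leaves the bond to bromine. The saddle point has C2-Br6 with a bond order of 0.46. The allyl bromide shows C2-Br6 at 1.98 Å at the reactant end. Beside it stands C2-Br6 measuring 2.49 Å at the saddle point. The forecast of 2.35 Å for C2-Br6 came out 0.14 Å too short. The potential stands in for ωB97M-V/def2-TZVPD.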